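Which bonds have to be made and broken in `C[Si](C)(C)[C:8](=[CH2:7])[CH2:1][O:4][S@@:2](C)=O>>C[Si](C)(C)[C:8]([CH2:7][S@:2](C)(=O)=[O:4])=[CH2:1]`, and how high is the barrier of this step?

C7-S2 has to form and C1-O4 has to break. As drawn, from left to right, this step is a [2,3] rearrangement of an allyl sulfinate to an allyl sulfone.

In the reactant, C7 is a methylene end joined by a double bond to C8. C8 carries the trimethylsilyl group and is joined by a single bond to the methylene carbon C1, and C1 bears O4. O4 links this carbon chain to the sulfur atom S2, which carries a methyl group and a doubly bonded oxygen. At the saddle point the reacting atoms C7, C8, C1, O4 and S2 form a ring of five atoms. As drawn, C7-C8 drops to a single bond, while C8-C1 and O4-S2 each rise to a double bond. The product is a sulfone: S2 now bears C7, the methyl group and two doubly bonded oxygens, and C1 is the new methylene end on C8.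

In this class one molecule passes through the saddle point; level, geometries and harmonic frequencies: B3LYP-D3(BJ)/def2-SVP, gas phase; both barriers count from the reactant at its lowest located minimum. Vibrations keep half a quantum each even at absolute zero: the zero-point energy; its change on the way to the saddle point goes into the barrier. With zero-point energy the barrier of this step reads 32.6 kcal/mol, in electronic energy 33.7 kcal/mol: they differ by the correction, -1.1 kcal/mol. 48 of this class's steps give a median correction of -1.1 kcal/mol; their middle four fifths span -1.4 kcal/mol to -0.9 kcal/mol; the step told here lies inside that range. The rule to carry over: electronic barrier less 1.1 kcal/mol gives the barrier with zero-point energy, within 0.3 kcal/mol for at least four in five counted steps. Here: 32.6 kcal/mol with the median correction, 32.6 kcal/mol by the calculation: 0.0 kcal/mol apart, inside the margin.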